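`CCC(=O)[C:7]1=[CH:3][CH:8]=[CH:1][C@H:5]1[SiH3:6]`

Which groups sit on the reacting atoms? C5 is a ring carbon that carries the silyl group, with Si6 as its silicon, and one hydrogen. Its ring neighbour C7 carries the propanoyl group, which joins the carbonyl carbon of a ketone straight to the ring at this atom. The ring has five members. One of its double bonds joins C7 and C3, the other joins C8 and C1, and each of C1, C3 and C8 bears one hydrogen. C5 is bonded to both C1 and C7.

What has to change to get from one side to the other? The step as drawn is `CCC(=O)[C:7]1=[CH:3][CH:8]=[CH:1][C@H:5]1[SiH3:6]>>CCC(=O)[C@:7]1([SiH3:6])[CH:3]=[CH:8][CH:1]=[CH:5]1`. Si6-C7 forms and Si6-C5 breaks. C5-C1 rises to a double bond, and so does C3-C8. C7-C3 and C8-C1 each drop to a single bond. On the right-hand side C7 has four neighbours, the silyl group and the propanoyl group among them, and C5 keeps its hydrogen. As drawn, from left to right, this step is a [1,5]-sigmatropic shift of a silyl group around a cyclopentadiene ring.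

What should the path look like, judging from the structures? The forecaster reasoned that silicon should bridge C5 and C7 in a three-centre arrangement at the transition state. It reasoned that silicon would then stand roughly equidistant from the two carbons. The forecaster concluded that the breaking and the forming bond should change together, with neither leading.

How hard should the shift be? The forecaster thought that the ketone on C7 should conjugate with the ring diene and lower the reactant. It reasoned that the carbonyl could accept electron density from the developing silicon-carbon bonding region. The forecaster assumed that no contact between silicon and the carbonyl oxygen would assist the shift. It expected a barrier a bit above that of a plain silyl shift on an unsubstituted ring.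

Where on the path should the transition state lie? The forecaster reasoned that the product should be less stable than the reactant, since the conjugation of the ketone would be lost and C7 would become a quaternary carbon. The transition state should therefore lie past the midpoint toward the product side, which would make it late. The forecaster concluded that a single migration through one transition state would run in one stage.

How many stages does the path have? The blind forecast that the path would run in one stage holds: the path runs in one stage.

The path can now be followed, and the two bonds to watch are those from Si6 to its two ring carbons. What follows is electronic energy at B3LYP-D3(BJ)/def2-SVP in the gas phase wherever nothing else is named, with each barrier counted from the minimum at the reactant end of the path. By bond order is meant the Wiberg bond order in the IAO basis, by charge the IAO charge.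

Where does Si6 stand between C5 and C7 on the climb? 23% into the stretch of the path in which the bonds change, the electronic energy at B3LYP-D3(BJ)/def2-SVP in the gas phase stands at 7.6 kcal/mol above the minimum at the reactant end of the path; Si6-C7 is 2.45 Å long (bond order 0.11), Si6-C5 is 1.98 Å long (0.70).

The next place to look at is the top of the climb, with the same two bonds in view. 56% into that stretch the energy stands at 15.6 kcal/mol; Si6-C7 is 2.15 Å long (bond order 0.41), Si6-C5 is 2.19 Å long (0.38). And what remains? The point at 56% of that stretch is not the path's end: its energy stands 9.0 kcal/mol above the minimum at the product end of the path. The step comes to a 6.6 kcal/mol reaction energy in electronic energy between the minima at the two ends of the path at B3LYP-D3(BJ)/def2-SVP in the gas phase.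

Where does the saddle point lie? The transition state comes at 56% of the stretch of the path in which the bonds change. As for its position, the blind forecast that the transition state would be late does not hold: judged by how far the bond changes have come, the transition state is central.

How high is it? The climb comes out as a 15.6 kcal/mol barrier in electronic energy above the minimum at the reactant end of the path at B3LYP-D3(BJ)/def2-SVP in the gas phase. Beside it stands a 13.0 kcal/mol barrier in electronic energy above the minimum at the reactant end of the path at ωB97M-V/def2-TZVP//B3LYP-D3(BJ)/def2-SVP in the gas phase. On the height of the climb: the blind forecast of 25.0 kcal/mol for the barrier in electronic energy above the minimum at the reactant end of the path at B3LYP-D3(BJ)/def2-SVP in the gas phase lies 9.4 kcal/mol over the calculated value.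

Do the two silicon bonds change in the same stretch of the path, and how do they compare? Si6-C7 reaches half of its change at 54% of the stretch of the path in which the bonds change, and Si6-C5 reaches half of its change at 54% of that stretch. Si6-C5 and Si6-C7 are about equally far along at the transition state. The blind forecast that the two bonds would change together along the path is left without a verdict here.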